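How high is the climb in this one step, and how much of the new bond is in place at the top of it? The step as drawn is `CC[N+:3](=[CH2:4])[C-:7](C#N)[C:1](C1CCC1)=[O:9]>>CC[N:3]1[CH2:4][O:9][C:1](C2CCC2)=[C:7]1C#N`. As drawn, from left to right, this step is a ring closure of an acyl azomethine ylide to a 4-oxazoline.

Read the left side atom by atom. N3 carries an ethyl group and a formal plus charge, and it is double-bonded to C4, a methylene end with two hydrogens and nothing else on it. N3 is also bonded to C7, which has a formal minus charge and bears the cyano group. C7 is joined to C1, the carbonyl carbon, and C1 holds O9 by a double bond and carries a cyclobutyl group. On the right side both formal charges are gone. The product is a neutral five-membered ring with one nitrogen, one oxygen and three carbons. The drawing asks for one new bond, C4-O9, and for no bond to break outright. The rest is a reshuffling of double bonds: N3-C4 drops to a single bond, C1-O9 drops to a single bond, and C7-C1 rises to a double bond. The cyano group stays on C7 and the cyclobutyl group stays on C1.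

That leaves several things open. How long is C4-O9 at the transition state? How far have the neighbouring bonds moved by then? Does the charge shift on the two atoms that close the ring? And where on the way from reactant to product does the top of the climb lie?

Charges are IAO charges and bond orders are Wiberg bond orders in the IAO basis, at B3LYP-D3(BJ)/def2-SVP. The transition state carries a single imaginary frequency of 272i cm-1. The optimised structure has C4-O9 measuring 2.01 Å at the transition state, against C4-O9 measuring 1.45 Å at the product end of the path. The new link has a C4-O9 bond order of 0.39 at the transition state, and C4-O9 has covered 36% of the way to its product bond order. Around the ring, the transition state has an N3-C4 bond order of 1.44, a C1-O9 bond order of 1.42 and a C7-C1 bond order of 1.35.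

Now the two atoms that close the ring. At the methylene end, the ylide starts with a charge of -0.19 e on C4 at the reactant end of the path and reaches a charge of -0.02 e on C4 at the transition state. At the oxygen end, it starts with a charge of -0.47 e on O9 at the reactant end of the path and reaches a charge of -0.45 e on O9 at the transition state.

So where between reactant and product does this structure lie? The transition state is early, and the path has a single stage.

That brings back the opening question, the cost. Energies are given in electronic energy at ωB97M-V/def2-TZVP//B3LYP-D3(BJ)/def2-SVP in the gas phase and a barrier is counted from the minimum at the reactant end of the path, unless something else is named. The ring closure needs a 7.2 kcal/mol barrier above the minimum at the reactant end of the path, in electronic energy at ωB97M-V/def2-TZVP//B3LYP-D3(BJ)/def2-SVP in the gas phase. And where does the step end? The calculation closes it with a reaction energy that comes to -8.8 kcal/mol between the minima at the two ends of the path, in electronic energy at ωB97M-V/def2-TZVP//B3LYP-D3(BJ)/def2-SVP in the gas phase.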